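`N(S(c1ccc(C)cc1)(=O)=O)c1ccc(cc1)C[N:4](CCC[CH2:3][Br:2])C1CN(C1)C(=O)c1cc(Cl)ccc1`

N4-C3 forms and C3-Br2 breaks in `N(S(c1ccc(C)cc1)(=O)=O)c1ccc(cc1)C[N:4](CCC[CH2:3][Br:2])C1CN(C1)C(=O)c1cc(Cl)ccc1>>[N+:4]1(Cc2ccc(NS(c3ccc(C)cc3)(=O)=O)cc2)(CCC[CH2:3]1)C1CN(C(=O)c2cccc(c2)Cl)C1.[Br-:2]`. This is a cyclisation in which an amine drives out bromide from its own chain. Now the reactant as drawn. N4 carries three carbon groups: a methylene linking it to an aryl ring that bears the sulfonamide, a carbon of a four-membered ring, and the chain. The ring's own nitrogen is part of an amide with a chlorobenzoyl group. C3 is the terminal methylene of the chain, bonded to Br2, and three methylene groups lie between it and N4. The molecule holds two other nitrogens, the sulfonamide one and the amide one, and their bonds stay as drawn. The drawn product holds a new five-membered ring. N4 there has four bonds to carbon and a formal positive charge, and Br2 is a bromide anion.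

What do the two changing bonds look like at the transition state? As reference lengths, the calculation gives C3-Br2 at 1.95 Å at the reactant end and N4-C3 at 1.52 Å at the product end of the path. How long is each bond in the structure between those two pictures? Computed, the two bonds come out with lengths of 2.04 Å for N4-C3 and 2.54 Å for C3-Br2 at the saddle point. How much bond remains in C3-Br2, and how much has appeared in N4-C3? Note that GFN2-xTB yielded the bond orders, of Wiberg's kind. The calculation assigns a bond order of 0.34 for N4-C3 in the transition structure and a bond order of 0.53 for C3-Br2.

How high is the step, then? For the energies, gas-phase free energy (298 K, 1 atm, Grimme's treatment of low modes) is meant, counted from the minimum on the reactant side, where nothing else is named. The energies and coordinates are those of OrbMol v2, which is a neural network potential. The ring closure comes out with a 28.0 kcal/mol barrier. And where does the step finish? The computation gives a 6.0 kcal/mol reaction energy from the first minimum to the last, the products lying together as an ion pair. The path started from a single starting conformer. The potential stands in for ωB97M-V/def2-TZVPD. The uphill reaction energy belongs to the gas phase. A polar solvent stabilises the ammonium and bromide ions, and there such a ring closure runs downhill.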